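In `[CH:3]#[N+:7][O-:4].C[C:1]1=[CH:5]CCCC1=O>>C[C@@:1]12C(=O)CCC[C@@H:5]1[CH:3]=[N:7][O:4]2`, the reacting carbon C3 of the smaller partner carries one hydrogen and is joined to N7, which bears the formal positive charge and holds O4, the site of the formal negative charge. In the ring partner, C1 bears a methyl group and stands next to the carbonyl carbon, while C5 carries one hydrogen and stands next to a ring methylene group. As drawn, from left to right, this step is a 1,3-dipolar cycloaddition of a nitrile oxide to an alkene. Two bonds form, C3-C5 and O4-C1, while C5-C1 drops to a single bond and C3-N7 drops from a triple to a double bond. The product holds a five-membered ring of C1, C5, C3, N7 and O4, fused to the original six-membered carbon ring, with the methyl group still on C1.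

How high is the barrier of this step, and which number deserves that name? What happens to the number when the kind of energy, the level or the medium is changed? What follows is electronic energy at ωB97M-V/def2-TZVP on geometries from B3LYP-D3(BJ)/def2-SVP in the gas phase wherever nothing else is named, with each barrier counted from the separated molecules. For the bare saddle point, the calculation finds a barrier in electronic energy above the separated molecules at ωB97M-V/def2-TZVP//B3LYP-D3(BJ)/def2-SVP in the gas phase that comes to 14.4 kcal/mol.

The kind of energy comes next. With the vibrational ground state included, the step has a barrier in electronic energy with zero-point energy above the separated molecules at ωB97M-V/def2-TZVP//B3LYP-D3(BJ)/def2-SVP in the gas phase that comes to 15.6 kcal/mol. The enthalpy of activation is the enthalpy of the saddle point minus the enthalpy of the separated molecules. On that scale, the step shows a barrier in enthalpy above the separated molecules at ωB97M-V/def2-TZVP//B3LYP-D3(BJ)/def2-SVP in the gas phase that comes to 14.7 kcal/mol. Turning to free energy with all modes treated as harmonic, the step has a barrier in free energy (harmonic, 1 atm) above the separated molecules at ωB97M-V/def2-TZVP//B3LYP-D3(BJ)/def2-SVP in the gas phase that comes to 26.6 kcal/mol. A separate treatment of the low modes brings a barrier in free energy (low modes after Grimme, 1 atm) above the separated molecules at ωB97M-V/def2-TZVP//B3LYP-D3(BJ)/def2-SVP in the gas phase that comes to 26.9 kcal/mol. The standard state is the remaining choice. With the harmonic treatment, the new reference gives a barrier in free energy (harmonic, 1 M) above the separated molecules at ωB97M-V/def2-TZVP//B3LYP-D3(BJ)/def2-SVP in the gas phase that comes to 24.8 kcal/mol. With the low-mode treatment, it gives a barrier in free energy (low modes after Grimme, 1 M) above the separated molecules at ωB97M-V/def2-TZVP//B3LYP-D3(BJ)/def2-SVP in the gas phase that comes to 25.0 kcal/mol. The same passage between kinds can be followed on the level of the geometries. There, going from electronic energy to electronic energy with zero-point energy at B3LYP-D3(BJ)/def2-SVP in the gas phase raises the barrier, counted from the separated molecules, by 1.2 kcal/mol. Likewise, going from electronic energy to free energy (low modes after Grimme, 1 M) at B3LYP-D3(BJ)/def2-SVP in the gas phase raises the barrier, counted from the separated molecules, by 10.6 kcal/mol.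

How does the bare barrier respond to the functional and basis set when the structures stay fixed? Keeping the structures of the saddle point and of the minima on both sides as B3LYP-D3(BJ)/def2-SVP gave them, the barrier in electronic energy above the separated molecules in the gas phase is 9.1 kcal/mol at B3LYP-D3(BJ)/def2-SVP, 14.3 kcal/mol at M06-2X/6-311+G(d,p), 16.1 kcal/mol at ωB97X-D/def2-TZVP and 14.4 kcal/mol at ωB97M-V/def2-TZVP. Set against the level of the geometries, in electronic energy in the gas phase, the change from B3LYP-D3(BJ)/def2-SVP to M06-2X/6-311+G(d,p)//B3LYP-D3(BJ)/def2-SVP raises the barrier, counted from the separated molecules, by 5.2 kcal/mol. In the same comparison, in electronic energy in the gas phase, the change from B3LYP-D3(BJ)/def2-SVP to ωB97X-D/def2-TZVP//B3LYP-D3(BJ)/def2-SVP raises the barrier, counted from the separated molecules, by 7.0 kcal/mol.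

What does a surrounding continuum do to the bare barrier? With acetonitrile as the medium, going from the gas phase to a conductor-like polarizable continuum model of acetonitrile at B3LYP-D3(BJ)/def2-SVP, in electronic energy, moves the barrier, counted from the separated molecules, by 0.4 kcal/mol, which counts as about the same, and going from the gas phase to the SMD (solvation model based on density) continuum model of acetonitrile at B3LYP-D3(BJ)/def2-SVP, in electronic energy, moves the barrier, counted from the separated molecules, by 0.1 kcal/mol, which counts as about the same. With toluene in its place, going from the gas phase to a conductor-like polarizable continuum model of toluene at B3LYP-D3(BJ)/def2-SVP, in electronic energy, moves the barrier, counted from the separated molecules, by 0.3 kcal/mol, which counts as about the same, and going from the gas phase to the SMD (solvation model based on density) continuum model of toluene at B3LYP-D3(BJ)/def2-SVP, in electronic energy, moves the barrier, counted from the separated molecules, by 0.9 kcal/mol, which counts as about the same.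

Where does the step lead once the saddle point is passed? The step has a -30.5 kcal/mol reaction energy in electronic energy between the minima at the two ends of the path at B3LYP-D3(BJ)/def2-SVP in the gas phase. The path shows a -39.7 kcal/mol reaction energy in electronic energy between the minima at the two ends of the path at ωB97M-V/def2-TZVP//B3LYP-D3(BJ)/def2-SVP in the gas phase.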